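Look at the reactant with me, `N[NH:6]CC[CH:4]=O`. What sits on the reacting atoms? C4 is the aldehyde carbon: it bears the carbonyl oxygen, the hydrogen H4 and one end of a chain of two methylene groups. N6 sits at the other end of that chain, and it bears the hydrogen H6 and an amino group. In the labelling of the second reaction, `N[NH:6][CH2:8][CH2:1][CH:4]=O`, the two methylene carbons are C1, next to C4, and C8, next to N6.

Which ways can this molecule go? Two are told here, and in both a new bond N6-C4 forms. In channel 2, `N[NH:6]CC[CH:4]=O>>N[N:6]1CC[C:4]1=O.[H][H]`, the bonds C4-H4 and N6-H6 break and H6-H4 forms. The products are dihydrogen and `NN1CCC1=O`, a lactam with a ring of four atoms. In channel 1, `N[NH:6][CH2:8][CH2:1][CH:4]=O>>[CH2:1]=[CH2:8].N[NH:6][CH:4]=O`, the bonds C1-C4 and C8-N6 break. The two methylene carbons leave as ethylene, C8-C1 rises to a double bond, and the formyl group is found on the hydrazine nitrogen in `NNC=O`. In each channel the reacting atoms form a ring of four atoms at the transition state.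

What would you say from the structures alone? A forecaster who saw no number reasoned that both channels should be costly. For channel 1 it reasoned that exchanging two single bonds in a tight ring would be demanding, but that an acylhydrazide and an alkene as products should help. The forecaster thought that the loss of dihydrogen in channel 2 would be one of the most demanding motions, because the two hydrogens would have to meet at a geometry poor for overlap. It reasoned that the small ring being closed would add a further penalty, and that the amide formed would not make up for both. The forecaster expected that channel 1 would have the lower barrier, by a clear margin.

Before any energy, the conventions: the level is B3LYP-D3/TZVP in the gas phase and the energies are given in electronic energy, unless something else is named; a barrier is counted from the reactant as the data set optimised it on its own. The energies are the RGD1 data set's own, at B3LYP-D3/TZVP; the set assigned each saddle point to its reaction with a trained classifier and reports no path followed from any of them at a DFT level; bond orders and charges are ours, at B3LYP-D3(BJ)/def2-SVP on the data set's geometries. Which channel has the lower barrier? The blind forecast that channel 1 would have the lower barrier holds: the barrier in electronic energy at B3LYP-D3/TZVP in the gas phase (above the reactant as the data set optimised it on its own) on channel 2, 78.3 kcal/mol, is higher than that on channel 1, 54.9 kcal/mol. And the size of the gap: the blind forecast of 10.0 kcal/mol for the gap by which channel 1 would lie below the other, both barriers taken in electronic energy at B3LYP-D3/TZVP in the gas phase (above the reactant as the data set optimised it on its own), came out 13.4 kcal/mol too small.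

Now take the two saddle points one at a time. For bond orders and charges, note that the bond orders are of Wiberg's kind, in the IAO basis and the charges are IAO charges, at B3LYP-D3(BJ)/def2-SVP on the data set's geometries. The optimised saddle point of channel 2 shows lengths of 1.08 Å for H6-H4 and 1.65 Å for N6-C4 and 1.66 Å for C4-H4 and 1.26 Å for N6-H6 at the transition state of channel 2. How is the charge spread over the two hydrogens there? You find H4 with a charge of -0.23 e and H6 with a charge of 0.21 e. On two of the changing bonds: at the transition state of channel 2, H6-H4 is less advanced than C4-H4.

Turn to channel 1. Its saddle point has lengths of 1.54 Å for N6-C4 and 1.94 Å for C1-C4 and 1.98 Å for C8-N6 at the transition state of channel 1. For the new bond and one of the breaking ones, at the transition state of channel 1, C1-C4 is less advanced than N6-C4. Where do the saddle points stand between the two sides? In the calculation, the transition state is central in both channels.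

What about the product sides? Here the reaction energy in electronic energy at B3LYP-D3/TZVP in the gas phase (between the molecules of the two sides, each as the data set optimised it on its own) on channel 1, 2.1 kcal/mol, is lower than that on channel 2, 14.7 kcal/mol.

That leaves the fork itself. By the computed barriers, channel 1 has the lower barrier of the two channels told here. As for the gap, the barrier in electronic energy at B3LYP-D3/TZVP in the gas phase (above the reactant as the data set optimised it on its own) of channel 2 lies 23.4 kcal/mol above that of channel 1.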